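Two molecules meet, and one of them offers two places to react. In `FC(F)(F)[C:3]#[N+:9][O-:10]`, C3 bears the trifluoromethyl group and is triple-bonded to a positive N9, which carries a negative O10. The other molecule, `C=CCN1C(=O)[CH:7]=[CH:2]C1=O`, holds a carbon-carbon double bond inside a five-membered ring, between C7 and C2, each of them next to a carbonyl group. The ring nitrogen carries a side chain with a double bond of its own. The same molecule, labelled for that side chain, is `O=C1C=CC(=O)N1C[CH:8]=[CH2:1]`: there the double bond joins C8, the inner carbon, to the methylene end C1.

Each path joins C3 to one carbon of a double bond and O10 to the other. Path 3 uses the ring double bond: C3-C7 forms and O10-C2 forms, as drawn in `FC(F)(F)[C:3]#[N+:9][O-:10].C=CCN1C(=O)[CH:7]=[CH:2]C1=O>>C=CCN1C(=O)[C@@H:7]2[C:3](C(F)(F)F)=[N:9][O:10][C@@H:2]2C1=O`. Path 1 uses the side chain: C3-C1 forms and O10-C8 forms, as in `FC(F)(F)[C:3]#[N+:9][O-:10].O=C1C=CC(=O)N1C[CH:8]=[CH2:1]>>O=C1C=CC(=O)N1C[C@@H:8]1[O:10][N:9]=[C:3](C(F)(F)F)[CH2:1]1`. Path 2 uses the same side chain the other way round: C3-C8 forms and O10-C1 forms, as in `FC(F)(F)[C:3]#[N+:9][O-:10].O=C1C=CC(=O)N1C[CH:8]=[CH2:1]>>O=C1C=CC(=O)N1C[C@@H:8]1[C:3](C(F)(F)F)=[N:9][O:10][CH2:1]1`. C7-C2 drops to a single bond on path 3, and C1-C8 drops to a single bond on the other two; on all three, C3-N9 drops from a triple to a double bond. Each product holds a new five-membered ring with the nitrogen and the oxygen side by side.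

Bonds and atoms are described here with one convention: charges are IAO charges and bond orders are Wiberg bond orders in the IAO basis, at B3LYP-D3(BJ)/def2-SVP. How far have the new bonds come at each transition state? With the ring double bond, C3-C7 has made 30% of its change in bond order at the transition state of path 3, and O10-C2 has made 22% of its change in bond order. With the side chain, C3-C1 has made 31% of its change in bond order at the transition state of path 1, and O10-C8 has made 20% of its change in bond order. In the reverse orientation, C3-C8 has made 30% of its change in bond order at the transition state of path 2, and O10-C1 has made 24% of its change in bond order. As for the position on the path, the transition state is early in all three paths.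

How high is each barrier? Energies are given in electronic energy at ωB97M-V/def2-TZVP//B3LYP-D3(BJ)/def2-SVP in the gas phase and a barrier is counted from the separated molecules, unless something else is named. The addition to the ring double bond comes to a barrier on path 3 of 9.8 kcal/mol in electronic energy above the separated molecules at ωB97M-V/def2-TZVP//B3LYP-D3(BJ)/def2-SVP in the gas phase. The side-chain addition that joins C3 to the methylene end shows a barrier on path 1 of 9.1 kcal/mol in electronic energy above the separated molecules at ωB97M-V/def2-TZVP//B3LYP-D3(BJ)/def2-SVP in the gas phase. The reverse orientation has a barrier on path 2 of 10.6 kcal/mol in electronic energy above the separated molecules at ωB97M-V/def2-TZVP//B3LYP-D3(BJ)/def2-SVP in the gas phase.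

Can the three paths be told apart by these barriers? The ring addition and the side-chain addition come up for comparison here: the barrier in electronic energy above the separated molecules at ωB97M-V/def2-TZVP//B3LYP-D3(BJ)/def2-SVP in the gas phase of path 1 and that of path 3 lie 0.7 kcal/mol apart, which counts as about the same. In the calculation, path 1 and path 3 lie too close to name a winner. The two orientations on the side chain stand side by side as well: from path 1 to path 2 the barrier in electronic energy above the separated molecules at ωB97M-V/def2-TZVP//B3LYP-D3(BJ)/def2-SVP in the gas phase goes up by 1.5 kcal/mol, from 9.1 kcal/mol to 10.6 kcal/mol. Over the whole series the calculation finds a range of 1.5 kcal/mol between the lowest and the highest value of the barrier in electronic energy above the separated molecules at ωB97M-V/def2-TZVP//B3LYP-D3(BJ)/def2-SVP in the gas phase in the series.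

How is charge spread over the reacting atoms at the three transition states? Start with the oxygen: in rising order of the charge on O10 at the transition state: path 1, -0.31 e; path 2, -0.28 e; path 3, -0.25 e. Around the ring double bond the computed structure carries -0.04 e on C3 at the transition state of path 3, -0.19 e on C7 and -0.15 e on C2. With the side chain, the same kind of atoms carry -0.03 e on C3 at the transition state of path 1, -0.29 e on C1 and -0.10 e on C8. The reverse orientation has -0.04 e on C3 at the transition state of path 2, -0.14 e on C8 and -0.25 e on C1.

What remains is the energy of the three products against the starting molecules. In rising order of the reaction energy in electronic energy between the separate, relaxed molecules of the two sides at ωB97M-V/def2-TZVP//B3LYP-D3(BJ)/def2-SVP in the gas phase: path 1, -59.7 kcal/mol; path 2, -57.2 kcal/mol; path 3, -53.6 kcal/mol.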